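How high is the barrier of the step `[c:6]1([Cl:7])cc(N2CCCCC2)n2nc(-c3ccc(cc3)F)c(c2c1)-c1ccnc(NC2CCCC2)n1.c1c[n-:9]cc1>>c1c(nc(NC2CCCC2)nc1)-c1c2n(nc1-c1ccc(F)cc1)c(c[c:6](-[n:9]1cccc1)c2)N1CCCCC1.[Cl-:7]`, and how long are C6-N9 and C6-Cl7 at its transition state?

On seeing the structures, the forecaster reasoned that no group stood placed to hold negative charge on the ring around C6. It reasoned that the bridgehead nitrogen and the piperidinyl group would add electron density to that ring. The forecaster thought that the pyrimidine and fluorophenyl groups would help only weakly and from a distance. The forecaster concluded that there would be a single concerted displacement with one transition state and no stable adduct.

The forecaster judged pyrrolide a weak nucleophile, since its charge would have to localise on N9 for the attack. It assumed that the anion would bind to the cyclopentylamino hydrogen and to ring hydrogens, and that this binding would be lost at the transition state. The forecaster concluded that both effects would add to the barrier.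

It reasoned that a displacement on an unactivated ring would need substantial stretching of C6-Cl7 at the transition state. The forecaster argued that C6-N9 should be fairly advanced, because the poor nucleophile would have to push hard before chloride left.

In kind, the step is an attack by an anion at an aromatic carbon that bears a halogen.

In the drawing, C6 is a ring carbon that bears Cl7, and N9 is the charged nitrogen of a five-membered ring. C6-N9 forms and C6-Cl7 breaks. In the product, N9 is bonded to C6 and Cl7 stands alone as chloride.

Behind the coordinates and energies stands OrbMol v2 (a neural network potential). For the energies here, energies are gas-phase free energy (298 K and 1 atm, low modes treated after Grimme), measured from the partners' complex, if nothing else is said.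

What is the barrier, then? The calculation gives the step a barrier of 13.1 kcal/mol. The blind forecast of 32.0 kcal/mol for the barrier came out 18.9 kcal/mol too high. The overall step comes with a reaction energy that comes to -39.0 kcal/mol between the two end minima, the products lying together as one complex. The path began from a single starting conformer.

What do the two changing bonds look like? Bond orders (Wiberg) and charges are those of GFN2-xTB.

Take the bond that forms. The product has C6-N9 measuring 1.41 Å at the path's end. The transition state shows a bond order of 0.38 for C6-N9 at the transition state and C6-N9 at 2.01 Å in the transition structure. The guess of 1.85 Å for C6-N9 lay 0.16 Å too short.

The bond that breaks comes next. The optimised reactant has a C6-Cl7 separation of 1.74 Å at the path's start. The transition state shows a bond order of 0.92 for C6-Cl7 at the saddle and C6-Cl7 at 1.77 Å in the transition structure. The forecast of 2.15 Å for C6-Cl7 proved 0.38 Å too long. The potential was built to copy ωB97M-V/def2-TZVPD. The energy of the saddle point was lowered by three tenths of a kcal/mol, a correction fitted to DFT on similar steps.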